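Start with what is drawn: `CC(C)NC(=O)/[CH:4]=[CH:3]/C=C(\C)CCC=C(C)C.C1[CH:2]=[CH:8][CH:1]=[CH:5]1.c1c(cc(cc1C(F)(F)F)C(F)(F)F)NC(=S)Nc1cc(C(F)(F)F)cc(C(F)(F)F)c1>>C(/C(=C/[C@@H:3]1[C@@H:2]2[CH:8]=[CH:1][C@@H:5](C2)[C@H:4]1C(=O)NC(C)C)C)CC=C(C)C.C(F)(F)(c1cc(cc(c1)NC(=S)Nc1cc(cc(C(F)(F)F)c1)C(F)(F)F)C(F)(F)F)F`. The substrate is an open chain that ends in an isopropyl amide. C4 carries the amide carbonyl and C3 is the other carbon of that double bond. Beyond C3 the chain carries a further double bond, then a tail that ends in another one. The cyclopentadiene is a five-membered ring. Its methylene sits between C2 and C5, and its double bonds are C2-C8 and C1-C5. The diaryl thiourea appears unchanged on both sides of the arrow. Two bonds form, C3-C2 and C4-C5. C3-C4 falls to a single bond, as do C2-C8 and C1-C5, and C8-C1 becomes double.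

Read left to right, the step is a Diels-Alder reaction of an unsaturated carbonyl compound with a thiourea beside it.

The forecaster was shown the drawings, the bonds that change, the method and the questions, but no number. The forecaster reasoned that the thiourea should hold the amide carbonyl oxygen with its two nitrogen-hydrogen groups and draw electron density out of the conjugated system. It judged the amide a weak acceptor because its nitrogen donates into the carbonyl. The forecaster thought the alkenyl group on C3 would cost conjugation at the transition state. The pull of the thiourea should take something off the barrier. The forecaster concluded that the cyclopentadiene would help by being locked in the reactive shape.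

The forecaster reasoned that the carbon remote from the amide should be the electrophilic end of the double bond. The forecaster inferred that C3 should bond to the diene ahead of C4. The forecaster expected the thiourea to strengthen this imbalance. C3-C2 should be the shorter forming bond and C4-C5 should be the longer one.

Now to the calculation. Behind the energies and geometries stands the neural network potential OrbMol v2. The potential was trained to match ωB97M-V with def2-TZVPD. A small network trained on similar steps at the potential's target DFT level corrected both geometries and energies. Barriers count from the reactant-side minimum, as gas-phase electronic energy; in that minimum the molecules form one complex.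

What does the step cost? The climb comes out as a 25.2 kcal/mol barrier. The blind forecast of 19.0 kcal/mol for the barrier lay 6.2 kcal/mol too low. For the step overall the computation yields a reaction energy of -14.3 kcal/mol, between the two end minima, where the products stay together as one complex. The start is one located arrangement of the partners, in one conformer, which need not be the lowest.

How far have the bonds changed at the transition state? GFN2-xTB provided the bond orders, of Wiberg's kind. The two new bonds show a C3-C2 bond order of 0.33 at the saddle and a C4-C5 bond order of 0.32. The double bond of the substrate has a C3-C4 bond order of 1.40. Around the ring of the cyclopentadiene come a C2-C8 bond order of 1.44, a C8-C1 bond order of 1.41 and a C1-C5 bond order of 1.46.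

Now the distances. The product carries C3-C2 measuring 1.57 Å in the path's last minimum and C4-C5 at 1.57 Å at the path's product end. The saddle point has C3-C2 at 2.18 Å. The forecast of 2.13 Å for C3-C2 lay 0.05 Å too short. For the other new bond, the saddle point has C4-C5 measuring 2.20 Å in the transition state. The forecast of 2.37 Å for C4-C5 came out 0.17 Å too long. Not drawn is a hydrogen bond at all three points, from a hydrogen on nitrogen of the diaryl thiourea to a carbonyl oxygen. The drawing leaves out a hydrogen bond from another hydrogen on nitrogen of the diaryl thiourea to a carbonyl oxygen, present at all three points. The carbonyl group on the alkene lies away from the diene (exo), and the other approach is not told here.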